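Which bonds change in this step, and what sits at the atoms that react: `CC/[CH:2]=[N+:8](/C)[O-:7].O=C/[CH:4]=[CH:1]/C(F)(F)F>>CC[C@H:2]1[N:8](C)[O:7][C@H:4](C=O)[C@H:1]1C(F)(F)F`?

As drawn, from left to right, this step is a 1,3-dipolar cycloaddition of a nitrone to an alkene.

Two bonds have to be made: C2-C1 forms between the carbon end of the nitrone and one alkene carbon, and O7-C4 forms between the nitrone oxygen and the other alkene carbon. Two double bonds change as well: C2-N8 drops to a single bond, and C1-C4 drops to a single bond. In the nitrone, C2 carries an ethyl group and one hydrogen, N8 carries a methyl group and the formal positive charge, and O7 carries the formal negative charge. In the alkene, C4 carries the formyl group and one hydrogen, and C1 carries the trifluoromethyl group and one hydrogen. The product has no formal charge on N8 or O7. Its five-membered ring runs through C2, N8, O7, C4 and C1, and C2, C4 and C1 are stereocentres, each with its configuration drawn.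

The geometries are those optimised in the gas phase, and a solvent model enters by single-point energies on them; one level serves throughout, B3LYP-D3(BJ)/def2-SVP, and the energies are electronic; the zero of every barrier is the separated molecules. From a conductor-like polarizable continuum model of acetonitrile to the SMD (solvation model based on density) continuum model of acetonitrile this step's barrier goes from 3.8 kcal/mol to 3.3 kcal/mol; that makes a shift of -0.5 kcal/mol. With 513 steps of this class counted, this change of model moves the barrier by -0.6 kcal/mol in the median; -1.0 kcal/mol to -0.1 kcal/mol covers eight of ten steps; this step is one of the counted; it lies within that span. If a further step of this class is in question, the barrier in the conductor-like model of acetonitrile less 0.6 kcal/mol serves as the estimate of the one in the SMD model of acetonitrile, plus or minus 0.5 kcal/mol (so far does the span reach from its median); the margin speaks of the shift alone and leaves open whether either model is right; at 0.5 kcal/mol the margin is over half of the median's 0.6 kcal/mol: the rule says which way the barrier shifts rather than how far. Carried out on this step, the rule gives 3.8 kcal/mol less 0.6 kcal/mol, that is 3.2 kcal/mol; computed in the SMD model of acetonitrile, the barrier is 3.3 kcal/mol; the gap, 0.1 kcal/mol, lies inside the margin; without the 0.6 kcal/mol of the rule the gap is 0.5 kcal/mol. This step's numbers are for its endo transition state. On the same geometries the more reliable ωB97M-V/def2-TZVP puts this step's gas-phase barrier 8.1 kcal/mol higher than B3LYP-D3(BJ)/def2-SVP does.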